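In `[CH2:9]=[CH:3]/[CH:2]=[CH:6]\[C@H:7](C)NC(=O)OC` the saturated carbon C7 carries four things: a methyl group, the nitrogen of a methyl carbamate, the hydrogen H7 and the diene chain that runs through C6, C2 and C3 to the methylene end C9. On the way to `[CH3:9]/[CH:3]=[CH:2]\[CH:6]=[C:7](\C)NC(=O)OC` the H7-C7 bond breaks and the H7-C9 bond forms. In the drawn structures C7-C6 rises to a double bond, C6-C2 drops to a single bond, C2-C3 rises to a double bond and C3-C9 drops to a single bond, so C9 ends as a methyl group and the nitrogen ends on an alkene carbon.

The forecaster reasoned that a hydrogen passed between two carbons with only partial bonding on either side would be costly to move. It reasoned further that the nitrogen lone pair and the methyl group on C7 should stabilise the character developing at that carbon, so the climb was expected to lie somewhat below that of a bare pentadiene. For the energy balance the forecaster argued that diene conjugation would be kept on both sides. It expected the gain to come from the more substituted alkenes and from the nitrogen lone pair conjugating with the new C7-C6 double bond.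

A convention comes before any value: energies are given in electronic energy at ωB97M-V/def2-TZVP//B3LYP-D3(BJ)/def2-SVP in the gas phase, unless something else is named, and a barrier is counted from the reactant at its lowest located minimum. For the hydrogen shift the calculation finds a barrier of 38.1 kcal/mol in electronic energy above the reactant at its lowest located minimum at ωB97M-V/def2-TZVP//B3LYP-D3(BJ)/def2-SVP in the gas phase. On the height of the saddle point, the blind forecast of 32.0 kcal/mol for the barrier in electronic energy above the reactant at its lowest located minimum at ωB97M-V/def2-TZVP//B3LYP-D3(BJ)/def2-SVP in the gas phase was 6.1 kcal/mol too low. The balance between the two sides: the blind forecast of -7.0 kcal/mol for the reaction energy in electronic energy between the separate, relaxed molecules of the two sides at ωB97M-V/def2-TZVP//B3LYP-D3(BJ)/def2-SVP in the gas phase was 1.8 kcal/mol too low, which counts as a hit.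

The same saddle point carries other values once the kind of energy changes. With vibrations included, going from electronic energy to electronic energy with zero-point energy at B3LYP-D3(BJ)/def2-SVP in the gas phase lowers the barrier, counted from the reactant at its lowest located minimum, by 3.3 kcal/mol. With the thermal terms included, going from electronic energy to enthalpy at B3LYP-D3(BJ)/def2-SVP in the gas phase lowers the barrier, counted from the reactant at its lowest located minimum, by 3.9 kcal/mol. The harmonic treatment yields a barrier of 36.3 kcal/mol in free energy (harmonic, 1 atm) above the reactant at its lowest located minimum at ωB97M-V/def2-TZVP//B3LYP-D3(BJ)/def2-SVP in the gas phase. The other treatment of the low modes leaves a barrier of 35.7 kcal/mol in free energy (low modes after Grimme, 1 atm) above the reactant at its lowest located minimum at ωB97M-V/def2-TZVP//B3LYP-D3(BJ)/def2-SVP in the gas phase. The standard state of a free energy fixes the concentration or pressure to which every species is referred, a molar concentration being the usual choice for dissolved species. Referred to that concentration, the result is a barrier of 35.7 kcal/mol in free energy (low modes after Grimme, 1 M) above the reactant at its lowest located minimum at ωB97M-V/def2-TZVP//B3LYP-D3(BJ)/def2-SVP in the gas phase.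

The starting point of the count is a separate choice. Followed back from the saddle point, the path ends in a minimum of its own, and from there the step has a barrier of 35.9 kcal/mol in electronic energy above the minimum at the reactant end of the path at ωB97M-V/def2-TZVP//B3LYP-D3(BJ)/def2-SVP in the gas phase.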